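`CC(C)(C)[C:3]#[N+:6][CH-:4][C:2](C)=[O:5]>>CC(C)(C)[c:3]1[o:5][c:2](C)[cH:4][n:6]1`

`C[C:2](=[O:5])[CH-:4][N+:6]#[C:3]C(F)(F)F>>C[c:2]1[o:5][c:3](C(F)(F)F)[n:6][cH:4]1`

The two reactions drawn here belong to one class: read from left to right, each is a ring closure of a C-acyl nitrile ylide to an oxazole.

One group is swapped between the two drawings: the tert-butyl member has a tert-butyl group on C3, and the trifluoromethyl member has a trifluoromethyl group on C3. The rest of the two starting molecules is the same. Each is an open chain with a positively charged nitrogen, N6, triple-bonded to C3 and singly bonded to C4. C4 is a carbon with one hydrogen and a formal negative charge. It is joined to C2, a ketone carbon that holds a methyl group and a double bond to O5. In both reactions the ketone oxygen O5 bonds to C3. C3-O5 is the one new bond, and no bond breaks. The five atoms C3, O5, C2, C4 and N6 now make a ring. Within that ring, C2-O5 drops to a single bond, C4-C2 rises to a double bond, and the triple bond C3-N6 drops to a double bond. C3 gains the new bond, and the changed group stands directly on this reacting atom. Each product is an oxazole with the methyl group on C2, a hydrogen on C4, and C3 between O5 and N6.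

For either member a barrier is the height above the reactant at its lowest located minimum; the geometries come from B3LYP-D3(BJ)/def2-SVP for both kinds of energy, the harmonic frequencies from the same level; at 1.0 kcal/mol or less a gap counts as too close to call; the level and the medium stay the same throughout: B3LYP-D3(BJ)/def2-SVP, in the gas phase; a free energy here means 298.15 K and an ideal gas at 1 atm for every molecule.

In electronic energy the barrier is 1.4 kcal/mol for the tert-butyl member and 4.0 kcal/mol for the trifluoromethyl member, a gap of 2.6 kcal/mol with the tert-butyl member as the lower.

In free energy, the tert-butyl member has a barrier of 2.4 kcal/mol and the trifluoromethyl member one of 4.4 kcal/mol; the gap is 2.0 kcal/mol, and the lower barrier is the tert-butyl member's.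

The tert-butyl member's barrier moves by +1.0 kcal/mol from electronic energy to free energy, the trifluoromethyl member's by +0.4 kcal/mol; the trifluoromethyl member's barrier less the tert-butyl member's makes a gap of +2.6 kcal/mol before the change and of +2.0 kcal/mol after, a move of 0.6 kcal/mol.

Over 39 counted pairs, made of 40 reactions of this class, a gap moves by 0.4 kcal/mol in the median where a barrier moves by 0.8 kcal/mol (sizes alone), and by 0.9 kcal/mol or less in eight pairs of ten; among the 22 pairs with a called gap in electronic energy the order is the same in free energy for 16, the other way round for none and too close to call for 6; the count takes in this pair too.

When a further pair of the class is taken up, take the gap in electronic energy as the estimate of the gap in free energy, usually to within 0.9 kcal/mol; a barrier by itself moves by 0.8 kcal/mol in the median, at least twice as far as a gap (0.4 kcal/mol); the 0.9 kcal/mol comes from the spread of the gaps' moves and says nothing of the error of the harmonic treatment.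

The gap of this pair moves by 0.6 kcal/mol, which lies within the 0.9 kcal/mol that covers eight cases of ten; and the order stands: the lower barrier is the tert-butyl member's in electronic energy and in free energy.

How often such an estimate holds was counted on some computed cases of the class; for further cases it may hold less often.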